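Let us start with what we can read off our starting structure, `[CH2:6]=[C:3](/[CH:9]=[CH:4]\[CH:5]=[CH:8]/[CH3:7])c1cccc(C(F)(F)F)c1`. C7 is a methyl group at the end of the chain, and H7 is the hydrogen on it that we follow. Beside C7 we have C8, joined by a double bond to C5. C5 is bonded to C4, and C4 carries a double bond to C9. C9 stands on C3, which bears the ring with the trifluoromethyl group and, through a third double bond, the methylene end C6.

We see two paths leaving this structure, and on both of them H7 leaves C7. The one-five hydrogen shift to Z-alkene carries it to C9: `C=C(c1cccc(C(F)(F)F)c1)/[CH:9]=[CH:4]\[CH:5]=[CH:8]/[CH3:7]>>C=C(c1cccc(C(F)(F)F)c1)[CH2:9]/[CH:4]=[CH:5]\[CH:8]=[CH2:7]`. Here H7-C9 forms and H7-C7 breaks, C7-C8 rises to a double bond, C5-C4 rises to a double bond, C8-C5 drops to a single bond and C4-C9 drops to a single bond. The one-seven hydrogen shift to EZ-alkenes carries it on to C6: `FC(F)(F)c1cccc([C:3](=[CH2:6])/[CH:9]=[CH:4]\[CH:5]=[CH:8]/[CH3:7])c1>>FC(F)(F)c1cccc(/[C:3]([CH3:6])=[CH:9]/[CH:4]=[CH:5]\[CH:8]=[CH2:7])c1`. Now H7-C6 forms and H7-C7 breaks. C7-C8, C5-C4 and C9-C3 each rise to a double bond, and C8-C5, C4-C9 and C3-C6 each drop to a single bond.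

From the structures the forecaster reasoned that the two cis double bonds would coil the chain and bring the methyl end back toward the other terminus. The forecaster judged that this coil would lie close to the shape the one-seven shift needs. It argued that the longer ring at that transition state would keep more pi bonding intact. The forecaster mistakenly expected that the aryl ring on C3 would help spread charge developing at C6; resonance would carry such a charge along the chain, but not into the aryl ring. The forecaster expected that the one-seven shift would have the lower barrier, and it guessed a value for the gap.

Unless something else is named, an energy here is an electronic energy at ωB97M-V/def2-TZVP on geometries from B3LYP-D3(BJ)/def2-SVP in the gas phase, and a barrier is counted from the reactant at its lowest located minimum. The blind forecast that the one-seven hydrogen shift to EZ-alkenes path would have the lower barrier holds: the barrier in electronic energy above the reactant at its lowest located minimum at ωB97M-V/def2-TZVP//B3LYP-D3(BJ)/def2-SVP in the gas phase on the one-seven hydrogen shift to EZ-alkenes path, 26.5 kcal/mol, is lower than that on the one-five hydrogen shift to Z-alkene path, 40.0 kcal/mol. For the size of the gap, the blind forecast of 9.0 kcal/mol for the gap by which the one-seven hydrogen shift to EZ-alkenes path would lie below the other, both barriers taken in electronic energy above the reactant at its lowest located minimum at ωB97M-V/def2-TZVP//B3LYP-D3(BJ)/def2-SVP in the gas phase, came out 4.5 kcal/mol too small.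

Now we walk each path to its transition state. The bond orders are of Wiberg's kind, in the IAO basis, at B3LYP-D3(BJ)/def2-SVP. We look at the hydrogen in transit, and the optimised structure has H7-C9 at 1.46 Å and H7-C7 at 1.43 Å at the transition state of the one-five hydrogen shift to Z-alkene path. In bond order, H7-C9 stands at 47% of its change in bond order, and H7-C7 stands at 52% of its change in bond order. At the transition state of the one-five hydrogen shift to Z-alkene path, H7-C7 and H7-C9 are about equally far along. Turning to the other saddle point, the calculation has H7-C6 at 1.37 Å and H7-C7 at 1.36 Å at the transition state of the one-seven hydrogen shift to EZ-alkenes path. There H7-C6 stands at 48% of its change in bond order, and H7-C7 stands at 51% of its change in bond order. H7-C7 and H7-C6 are about equally far along at the transition state of the one-seven hydrogen shift to EZ-alkenes path. As for where the saddle points sit, the transition state is central in both paths.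

We come back to the fork itself: the one-seven hydrogen shift to EZ-alkenes path is favoured over the one-five hydrogen shift to Z-alkene path, of the paths computed. Setting the two side by side, the barrier in electronic energy above the reactant at its lowest located minimum at ωB97M-V/def2-TZVP//B3LYP-D3(BJ)/def2-SVP in the gas phase of the one-five hydrogen shift to Z-alkene path lies 13.5 kcal/mol above that of the one-seven hydrogen shift to EZ-alkenes path. The geometry optimisation carries barriers of its own, and there the barrier in electronic energy above the reactant at its lowest located minimum at B3LYP-D3(BJ)/def2-SVP in the gas phase on the one-five hydrogen shift to Z-alkene path, 38.0 kcal/mol, is higher than that on the one-seven hydrogen shift to EZ-alkenes path, 20.0 kcal/mol. For the two products, the calculation has it that the reaction energy in electronic energy between the separate, relaxed molecules of the two sides at ωB97M-V/def2-TZVP//B3LYP-D3(BJ)/def2-SVP in the gas phase on the one-five hydrogen shift to Z-alkene path, 2.2 kcal/mol, is higher than that on the one-seven hydrogen shift to EZ-alkenes path, -2.2 kcal/mol.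

What of the breaking bond? H7-C7 at the transition state of the one-seven hydrogen shift to EZ-alkenes path, 1.36 Å, is shorter than that bond at the transition state of the one-five hydrogen shift to Z-alkene path, 1.43 Å, and the share of its change in bond order that H7-C7 has made at the transition state of the one-seven hydrogen shift to EZ-alkenes path, 51%, and that at the transition state of the one-five hydrogen shift to Z-alkene path, 52%, are about the same. And the H7-C7 distance at the transition state, how does it go with the barrier in this pair?

In this pair the lower barrier in electronic energy above the reactant at its lowest located minimum at ωB97M-V/def2-TZVP//B3LYP-D3(BJ)/def2-SVP in the gas phase goes with the shorter H7-C7 distance at the transition state.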